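`C[CH:2]=[C:9](O)O.N[CH:3]=[O:8]`

Study note on the ring of four reacting atoms at the saddle point, C2, C9, C3 and O8, in this reaction: `C[CH:2]=[C:9](O)O.N[CH:3]=[O:8]>>C[CH:2]1[O:8][CH:3](N)[C:9]1(O)O`. Sorted by what happens to the bonds, this step stands with steps that start from two molecules, from a public data set, recomputed at one level, in which likewise a carbon-carbon bond forms, a carbon-oxygen bond forms, a carbon-carbon double bond becomes a single bond and a carbon-oxygen double bond becomes a single bond. The sorting looks at the changing bonds and at which of them share an atom, at nothing beyond in the molecules; the members hold up to 10 non-hydrogen atoms.

One molecule is a propene with two hydroxyl groups on its end carbon. C9 is that end carbon: it bears both hydroxyl groups and is double-bonded to C2, and C2 bears the methyl group and one hydrogen. The other molecule is formamide. Its carbon, C3, bears the amino group and one hydrogen and is double-bonded to the oxygen O8. Two bonds form between the two molecules. C9-C3 is a new bond, joining the diol carbon to the formamide carbon. C2-O8 is the other new bond, joining the methyl-bearing carbon to the carbonyl oxygen. C9-C2 drops to a single bond, and C3-O8 drops to a single bond. The product is an oxetane: O8 is now its ring oxygen, bonded to both C2 and C3, and C9 is a saturated ring carbon that bears the two hydroxyl groups.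

Measured from the separated molecules, the two barriers share one level, B3LYP-D3(BJ)/def2-SVP in the gas phase, which also gave geometries and harmonic frequencies; in this class two molecules meet at the saddle point. The energy that vibrations keep at absolute zero, the zero-point energy, differs between starting point and saddle point: that difference is added to the electronic barrier. This step's barrier: 59.6 kcal/mol in electronic energy, 60.5 kcal/mol with zero-point energy; the correction is +0.9 kcal/mol. +1.0 kcal/mol is the median correction over 181 of the class's steps, and +0.1 kcal/mol to +2.0 kcal/mol holds four in five of them; the step told here lies inside that range. To estimate a further step of this class, add 1.0 kcal/mol to its electronic barrier and expect to be within 1.0 kcal/mol, as for at least four in five counted steps. Tried on this step: 59.6 kcal/mol and 1.0 kcal/mol add up to 60.6 kcal/mol; the calculation gives 60.5 kcal/mol: 0.1 kcal/mol off, inside the margin.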